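`O=[C:8]1C[CH:5]([NH2:3])[NH:1]1>>[H]/[N:1]=[CH:5]/C[C:8](=O)[NH2:3]` The reactant is a four-membered ring that holds an amide group, with a free amino group on the ring carbon next to the ring nitrogen; the product is an open chain with a primary amide at one end and an imine at the other. As drawn, C8-N3 forms, C8-N1 breaks and N3-C5 breaks, while C5-N1 rises to a double bond.

In e, and in the order reactant end of the path, transition state, product end, the labelled atoms bear these IAO charges, at B3LYP-D3(BJ)/def2-SVP: C8 0.44, 0.45, 0.43; N1 -0.36, -0.63, -0.42; C5 0.11, 0.13, 0.07; N3 -0.55, -0.40, -0.49. N1 is the ring nitrogen of the amide group in the reactant, bonded to the carbonyl carbon and to the carbon that bears the amino group, and it ends as the imine nitrogen; at the transition state N1 is more negative than at the reactant end of the path, by 0.27 e, and than at the product end, by 0.21 e. N3 is the nitrogen of the free amino group, attached to the ring carbon in the reactant and to the carbonyl carbon in the product, and on the way to the transition state N3 has become more positive by 0.15 e: the largest such shift among the labelled atoms. Signs left aside, there is more charge on the labelled atoms at the transition state than at the reactant end of the path or at the product end.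

Once more in the order reactant end of the path, transition state, product end, the bonds that change have these Wiberg orders (IAO basis, at B3LYP-D3(BJ)/def2-SVP): C8-N3 0.01, 0.61, 1.27; C8-N1 1.19, 0.34, 0.00; N3-C5 1.03, 0.74, 0.00; C5-N1 0.97, 1.24, 1.96. The reacting atoms C8, N1, C5 and N3 form a ring of four atoms at the transition state, in which the amino group passes from one carbon to the other. C8-N1 is the amide bond of the ring and N3-C5 the bond that holds the amino group on the ring carbon; among the bonds that form or break the one furthest along at the transition state is C8-N1, which breaks, at 71% of its change in bond order; the one least far along is N3-C5, which breaks, at 28%. Added up over the changing bonds that end at one atom, the Wiberg orders at the reactant end of the path, at the transition state and at the product end come to: N1 (C8-N1 and C5-N1): 2.16, 1.58, 1.96, lowest at the transition state; N3 (C8-N3 and N3-C5): 1.04, 1.35, 1.27, at the transition state neither lowest nor highest by as much as 0.10. Of every 100 labelled atoms, in the steps computed for this set as this one was, that have two or more changing bonds and are more negative at the transition state than at either end of the path, the sum of these bonds' orders is lowest at the transition state, by 0.10 or more against both ends, in 95, neither lowest nor highest by that much in 5, and highest in 0; N1 is one of the 95 with the lowest sum at the transition state. For the passage of the amino group onto the carbonyl carbon C8 with opening of the ring, the calculation gives a 67.4 kcal/mol barrier in electronic energy above the minimum at the reactant end of the path at ωB97M-V/def2-TZVP//B3LYP-D3(BJ)/def2-SVP in the gas phase.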